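`CC(C[CH:6]NCCC1OCC(C)(C)CO1)C.C(=O)(OC)[CH:7]=[CH2:4]`

A: What does the transition state of this step look like, and how high does the barrier lie?

B: How close do C6 and C4 stand at the transition state? Let us read the drawn structures before we touch any number: `CC(C[CH:6]NCCC1OCC(C)(C)CO1)C.C(=O)(OC)[CH:7]=[CH2:4]>>[CH:7](C(OC)=O)[CH2:4][C@H:6](NCCC1OCC(C)(CO1)C)CC(C)C`

As drawn, the step is an addition of a carbon radical to an alkene that bears an acceptor group.

Look at the substrate. C6 is the radical carbon, and it carries one hydrogen, an isobutyl chain and the nitrogen. That nitrogen bears a hydrogen and a two-carbon chain. The chain ends on a six-membered ring with two oxygen atoms, and one ring carbon holds two methyl groups.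

Now the methyl acrylate. C4 is the methylene carbon of the double bond, and C7, the other alkene carbon, bears the ester group. So the attack falls on the alkene carbon that has no ester group on it.

One bond forms, C6-C4, and none breaks. C4-C7 drops to a single bond, and in the product the radical centre sits on C7, next to the ester group.

That leaves two questions about geometry. How long is the forming bond at the saddle point? And how much has C4-C7 stretched there?

The computation gives C6-C4 of length 2.25 Å in the transition state, with C4-C7 measuring 1.37 Å in the transition state. To judge that second figure, set it beside the alkene of the reactants, which shows C4-C7 at 1.32 Å at the path's reactant end. The opposite side of this step has C6-C4 of length 1.56 Å at the end of the path and a C4-C7 distance of 1.48 Å at the path's end.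

Now for the energies. For these, the measure is gas-phase free energy (1 atm, 298 K, low modes treated after Grimme), from the partners' complex. Behind both energies and geometries stands a neural network potential named OrbMol v2.

How high is the climb? It comes out as a barrier of 5.3 kcal/mol. Just one starting conformer and arrangement of the partners was followed.

And where does the step finish? The calculation closes it with a -12.4 kcal/mol reaction energy between the two end minima. The potential imitates ωB97M-V/def2-TZVPD.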